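I start with the drawings. One reaction is `C1CC1[N+:9](=[CH2:2])[O-:5].COC(=O)C[C:8]#[CH:4]>>COC(=O)C[C:8]1=[CH:4][CH2:2][N:9](C2CC2)[O:5]1`. The other is `C1CC1[N+:9](=[CH2:2])[O-:5].Fc1cccc([C:8]#[CH:4])c1>>Fc1cccc([C:8]2=[CH:4][CH2:2][N:9](C3CC3)[O:5]2)c1`. The nitrone is the same in both, `[CH2:2]=[N+:9]([O-:5])C1CC1`. N9 carries the cyclopropyl ring, C2 is a methylene end, and O5 bears the negative formal charge. The alkyne has a terminal carbon, C4, and a substituted carbon, C8. I read two new bonds off the product: C2-C4 forms and O5-C8 forms. C2-N9 drops to a single bond, and C4-C8 drops from a triple to a double bond. The new ring has five atoms: C2, C4, C8, O5 and N9.

What changes? Only the group on C8. That atom gains a bond in this step. In one member C8 carries a methylene, and the methylene carries the ester group. That is the (methoxycarbonyl)methyl member. In the other, C8 carries an aromatic ring directly, with a fluorine meta to the point of attachment. That is the 3-fluorophenyl member.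

The forecaster reasoned that the ester would act only weakly across the saturated methylene. It thought the alkyne of that member would behave like an ordinary alkyl-substituted one. The forecaster reasoned that the aromatic ring would be conjugated with the triple bond. It argued that the ring would spread the charge developing at C8. The forecaster expected the 3-fluorophenyl member to have the lower barrier by a clear margin.

Unless something else is named, an energy here is an electronic energy at ωB97M-V/def2-TZVP on geometries from B3LYP-D3(BJ)/def2-SVP in the gas phase and a barrier is counted from the separated molecules. The blind forecast that the 3-fluorophenyl member would have the lower barrier does not hold: the barrier in electronic energy above the separated molecules at ωB97M-V/def2-TZVP//B3LYP-D3(BJ)/def2-SVP in the gas phase for the (methoxycarbonyl)methyl member, 11.3 kcal/mol, is lower than that for the 3-fluorophenyl member, 12.7 kcal/mol. As for the size of the gap, the blind forecast of 1.5 kcal/mol for the gap by which the 3-fluorophenyl member would lie below the other, both barriers taken in electronic energy above the separated molecules at ωB97M-V/def2-TZVP//B3LYP-D3(BJ)/def2-SVP in the gas phase, came out 2.9 kcal/mol too large. Going from the (methoxycarbonyl)methyl member to the 3-fluorophenyl member, the barrier in electronic energy above the separated molecules at ωB97M-V/def2-TZVP//B3LYP-D3(BJ)/def2-SVP in the gas phase of the 3-fluorophenyl member lies 1.4 kcal/mol above that of the (methoxycarbonyl)methyl member.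

Now the saddle point itself. I need one definition. By bond order is meant the Wiberg bond order in the IAO basis, at B3LYP-D3(BJ)/def2-SVP. The group sits on C8. I ask about O5-C8 next. I take its distance. O5-C8 at the transition state of the (methoxycarbonyl)methyl member, 2.17 Å, is shorter than that bond at the transition state of the 3-fluorophenyl member, 2.34 Å. Now I ask how far that bond has come. The share of its change in bond order that O5-C8 has made at the transition state of the (methoxycarbonyl)methyl member, 27%, is larger than that at the transition state of the 3-fluorophenyl member, 21%.

I move on to the bond at the terminal carbon, C2-C4. C2-C4 at the transition state of the 3-fluorophenyl member, 2.07 Å, is shorter than that bond at the transition state of the (methoxycarbonyl)methyl member, 2.12 Å. Its share of change is the next thing I check. The share of its change in bond order that C2-C4 has made at the transition state of the (methoxycarbonyl)methyl member, 38%, and that at the transition state of the 3-fluorophenyl member, 40%, are about the same.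

I compare the two new bonds within one member. At the transition state of the 3-fluorophenyl member, O5-C8 is less advanced than C2-C4. Position on the path comes next. The transition state is early in both members. Now the end of the step. The reaction energy in electronic energy between the separate, relaxed molecules of the two sides at ωB97M-V/def2-TZVP//B3LYP-D3(BJ)/def2-SVP in the gas phase for the (methoxycarbonyl)methyl member, -54.5 kcal/mol, is lower than that for the 3-fluorophenyl member, -52.6 kcal/mol. One check remains on the barriers. The barrier in electronic energy above the separated molecules at B3LYP-D3(BJ)/def2-SVP in the gas phase for the (methoxycarbonyl)methyl member, 5.4 kcal/mol, is lower than that for the 3-fluorophenyl member, 6.8 kcal/mol.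

And the O5-C8 distance at the transition state, does it go along with the barrier?

In this pair the lower barrier in electronic energy above the separated molecules at ωB97M-V/def2-TZVP//B3LYP-D3(BJ)/def2-SVP in the gas phase goes with the shorter O5-C8 distance at the transition state.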